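`CC(C)(c1cccc(Cl)c1)[C:3]#[CH:6].C[S:5][OH:2]>>CC(C)(c1cccc(Cl)c1)[C:3](=[CH2:6])[S@@:5](C)=[O:2]`

`CC(=O)C(C)(C)[C:3]#[CH:6].C[S:5][OH:2]>>CC(=O)C(C)(C)[C:3](=[CH2:6])[S@@:5](C)=[O:2]`

The two reactions drawn here belong to one class: read from left to right, each is a syn addition of a sulfenic acid to an alkyne over five centres, giving the vinyl sulfoxide.

The single change between the two structures is one group on the alkyne: the 3-chlorophenyl member carries a benzene ring with chlorine meta to the point of attachment, and the acetyl member carries a methyl ketone unit, bonded through its carbonyl carbon. In each member the alkyne is terminal: C3 and C6 share the triple bond, and C6 is the end carbon with its one hydrogen. C3 is bonded to a quaternary carbon bearing two methyl groups, and the changed group stands on that quaternary carbon. That places it next to a reacting atom, on a carbon that itself gains and loses no bond; the changed group's own atoms keep all their bonds too. The partner in each member is the same small sulfenic acid: a methyl group on S5, S5 bonded to O2, and O2 bearing H2. Two bonds form, C3-S5 and C6-H2, and one breaks, O2-H2, with H2 passing from O2 to C6. C3 and C6 stay joined, now by a double bond, and the sulfur-oxygen bond is drawn double. In each product C3 bears the sulfinyl sulfur S5 with its methyl and oxygen, and C6 is a methylene end.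

The barriers are given at B3LYP-D3(BJ)/def2-SVP, in the gas phase, all of them; at 1.0 kcal/mol or less a gap counts as too close to call; one set of geometries, from B3LYP-D3(BJ)/def2-SVP, serves both kinds of energy, and the harmonic frequencies come from there too; either member's barrier starts from the separated molecules; the free energies are for 298.15 K, each molecule taken as an ideal gas at 1 atm; two freely moving molecules have become one body at the saddle point, which trades translation and rotation for vibration, and the free energy counts this trade where the electronic energy does not.

In electronic energy one finds a barrier of 3.2 kcal/mol for the 3-chlorophenyl member and of 4.8 kcal/mol for the acetyl member; between the two lies a gap of 1.6 kcal/mol, the 3-chlorophenyl member being the lower.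

In free energy, the 3-chlorophenyl member has a barrier of 15.8 kcal/mol and the acetyl member one of 17.0 kcal/mol: the two lie 1.2 kcal/mol apart, and the 3-chlorophenyl member has the lower barrier.

The barriers move by +12.6 kcal/mol for the 3-chlorophenyl member and by +12.2 kcal/mol for the acetyl member between electronic energy and free energy; taken as the acetyl member's barrier less the 3-chlorophenyl member's, the gap is +1.6 kcal/mol in electronic energy and +1.2 kcal/mol in free energy, a move of 0.4 kcal/mol.

With 274 pairs of 197 reactions of this class counted, barriers move by 10.3 kcal/mol in the median, gaps by 0.3 kcal/mol, each taken without its sign; in eight of ten pairs the gap moves by 0.7 kcal/mol at most; where the gap is called in electronic energy, in 119 pairs, the order holds in free energy in 101, turns in none and is too close to call in 18; this pair is one of those counted.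

Turning to a further pair of the class, what the gap is in electronic energy serves as the estimate in free energy, and eight of ten stay within 0.7 kcal/mol of that; the barriers themselves move at least twice as far: 10.3 kcal/mol in the median against 0.3 kcal/mol; none of these numbers says how accurate the harmonic treatment is.

For this pair the gap's move is 0.4 kcal/mol: within the 0.7 kcal/mol that covers eight cases of ten; and the order stands: the lower barrier is the 3-chlorophenyl member's in electronic energy and in free energy.

How often such an estimate holds was counted on some computed cases of the class; for further cases it may hold less often.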